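`C[C:8](C)=[C:9]=O.Cl[C:1]#[CH:6]`

Two methyl groups sit on C8 of `C[C:8](C)=[C:9]=O`, the carbon next to C9, and C9 carries the oxygen. In `[CH:6]#[C:1]Cl` a chlorine sits on C1 and a hydrogen on C6. The reaction as drawn is `C[C:8](C)=[C:9]=O.Cl[C:1]#[CH:6]>>C[C:8]1(C)[C:9](=O)[C:1](Cl)=[CH:6]1`.

The step drawn here, read from left to right, is a [2+2] cycloaddition of a ketene with an alkyne to a cyclobutenone.

What stands on each side? The left side holds two molecules: a ketene, with double bonds from C8 to C9 and from C9 to oxygen, and an alkyne, with a triple bond between C1 and C6. The right side holds one molecule, `CC1(C)C=C(Cl)C1=O`, which has a four-membered ring of carbons.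

Which bonds are new on the product side? C8-C6 forms, and C9-C1 forms. Each new bond joins one carbon of the ketene to one carbon of the alkyne.

Which bonds are gone? None outright: C8-C9 drops to a single bond, and C1-C6 drops to a double bond.

Each reaction energy is the difference between the separate, relaxed molecules of the two sides: what the product side has, less what the reactant side has; geometries, harmonic frequencies and energies are all computed at B3LYP-D3(BJ)/def2-SVP in the gas phase; the class is one in which two molecules become one; free energies are for ideal gases at 298.15 K, each species at 1 atm.

This step has an electronic reaction energy of -52.1 kcal/mol; in free energy it stands at -37.0 kcal/mol: a correction of +15.1 kcal/mol.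

By itself the entropy term is +12.7 kcal/mol: of two molecules' translation and rotation only one molecule's is left in the product; beside the entropy term stands +2.4 kcal/mol of zero-point energy and thermal enthalpy.

Across all classes, over 22,021 computed steps in which two molecules become one (none larger than 28 non-hydrogen atoms), +18.1 kcal/mol is the median correction, and from +16.1 kcal/mol to +19.7 kcal/mol lie four in five; for a similar step of a class not counted here: add 18.1 kcal/mol to its electronic reaction energy; margin 2.0 kcal/mol. The margin is too narrow for some kinds of joining, though, whose correction is only about 15 kcal/mol.

Among 76 counted steps of this class the median correction is +15.9 kcal/mol; +15.0 kcal/mol to +17.3 kcal/mol holds four in five; the step told here stands inside that range.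

The class's rule gives a further step's reaction energy in free energy as its electronic reaction energy plus 15.9 kcal/mol, give or take 1.4 kcal/mol, that range's farthest reach from its median; the margins told here describe the correction's spread, not the reaction energy's accuracy.

The coarser rule, worked on this step, gives -34.0 kcal/mol where the calculation has -37.0 kcal/mol: 3.0 kcal/mol apart, outside the coarser rule's margin of 2.0 kcal/mol.

By the class's rule the estimate is -52.1 kcal/mol plus 15.9 kcal/mol, or -36.2 kcal/mol: a gap of 0.8 kcal/mol to the computed -37.0 kcal/mol, inside that rule's margin of 1.4 kcal/mol; of the two the class's rule lands nearer.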